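`O=c1o[cH:1][cH:7][cH:8][cH:9]1.CC(C)/[CH:2]=[CH:3]/C>>CC(C)[C@@H:2]1[C@H:9]2C(=O)O[C@H:1]([CH:7]=[CH:8]2)[C@H:3]1C`

`O=c1o[cH:1][cH:7][cH:8][cH:9]1.CS(=O)(=O)/[CH:2]=[CH:3]/C>>CS(=O)(=O)[C@H:2]1[C@@H:9]2C(=O)O[C@@H:1]([CH:7]=[CH:8]2)[C@@H:3]1C`

Each of the two reactions drawn here, read from left to right, is a Diels-Alder reaction of a 2-pyrone with an alkene.

The isopropyl member and the methylsulfonyl member differ in a single group, the isopropyl or methylsulfonyl group on the alkene. The other reactant is the same in both, a six-membered ring of five carbons and one oxygen. Its carbonyl carbon stands between the ring oxygen and C9, and the ring oxygen is also bonded to C1. The chain C1, C7, C8, C9 is drawn with two double bonds, one between C1 and C7 and one between C8 and C9. The alkene has its double bond between C2 and C3, with a methyl group on C3, trans to the varied group. Two bonds form, C9-C2 and C1-C3, and none breaks. C2-C3 drops to a single bond, as do C7-C1 and C9-C8, while C8-C7 rises to a double bond. The varied group sits on C2, an atom that gains a bond. Each product is a bicyclic lactone with C1 and C9 as bridgeheads, linked by three two-atom bridges: C7 and C8, C3 and C2, and the ring oxygen with the carbonyl carbon.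

At 1.0 kcal/mol or less a gap counts as too close to call; the numbers compared are electronic energies in the gas phase; for either member a barrier is the height above the separated molecules; one set of geometries, from B3LYP-D3(BJ)/def2-SVP, serves both levels.

At B3LYP-D3(BJ)/def2-SVP the calculation gives 18.3 kcal/mol for the isopropyl member and 11.5 kcal/mol for the methylsulfonyl member; the methylsulfonyl member's is the lower by 6.8 kcal/mol.

The isopropyl member comes to a barrier of 22.4 kcal/mol at B3LYP-D3(BJ)/def2-TZVP, the methylsulfonyl member to one of 18.7 kcal/mol; between the two lies a gap of 3.7 kcal/mol, the methylsulfonyl member being the lower.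

Going from B3LYP-D3(BJ)/def2-SVP to B3LYP-D3(BJ)/def2-TZVP, the barrier of the isopropyl member moves by +4.1 kcal/mol, that of the methylsulfonyl member by +7.2 kcal/mol; the methylsulfonyl member's barrier less the isopropyl member's makes a gap of -6.8 kcal/mol before the change and of -3.7 kcal/mol after, a move of 3.1 kcal/mol.

Over 178 counted pairs, made of 125 reactions of this class, the sizes of the moves have these medians: 4.0 kcal/mol for a barrier, 0.4 kcal/mol for a gap; for eight of ten gaps the move is 0.9 kcal/mol or less; 128 of the pairs have a gap that is called at B3LYP-D3(BJ)/def2-SVP: at B3LYP-D3(BJ)/def2-TZVP the order is kept in 116 of these, turned round in 1 and too close to call in 11; this pair is among those counted.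

Should a further pair of this class come up, carry the gap over from B3LYP-D3(BJ)/def2-SVP to B3LYP-D3(BJ)/def2-TZVP unchanged and allow 0.9 kcal/mol, which covers eight cases of ten; the barriers themselves move at least twice as far: 4.0 kcal/mol in the median against 0.4 kcal/mol; how true either level is lies outside these numbers.

Here the gap moves by 3.1 kcal/mol, which is beyond the allowance of 0.9 kcal/mol; and the order stands: the lower barrier is the methylsulfonyl member's at B3LYP-D3(BJ)/def2-SVP and at B3LYP-D3(BJ)/def2-TZVP.

How often such an estimate holds was counted on some computed cases of the class; for further cases it may hold less often.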